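Groups at the reacting atoms, as drawn in `C#C[CH:1]([NH2:2])[CH:8](N)[C:9](=O)O>>C#C/[CH:1]=[CH:8]\N.O=[C:9](O)[NH2:2]`: C1 bears an ethynyl group and the amino nitrogen N2, and its neighbour C8 bears a second amino group and the carboxylic acid carbon C9. A carbon-nitrogen bond forms, a carbon-carbon bond breaks, a carbon-nitrogen bond breaks and a carbon-carbon single bond becomes a double bond: this step and the other members of its class, steps that start from one molecule, taken from two public data sets and computed anew, share this pattern of bonds. The sorting looks at the changing bonds and at which of them share an atom, at nothing beyond in the molecule; the members hold up to 10 non-hydrogen atoms.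

The reactant is one molecule, a diamino acid with a terminal alkyne. C1 and C8 are its two adjacent saturated carbons, each with one hydrogen. C9 carries the carbonyl oxygen and the hydroxyl group of the acid. N2 and C9 share no bond in the reactant, and the path between them runs through C1 and C8. In this step C1-N2 breaks and C9-N2 forms, so N2 passes from C1 to C9. C8-C9 breaks as well, so C9 leaves the carbon chain and takes N2 with it. C8-C1 rises to a double bond. At the saddle point the reacting atoms C1, N2, C9 and C8 form a ring of four atoms. Two molecules come out of the one. One is the enyne `C#C/[CH:1]=[CH:8]\N`, drawn with the ethynyl group on C1 and the amino group on C8 on the same side of the new double bond. The other is carbamic acid, `[NH2:2][C:9](=O)O`, where C9 now bears N2, the carbonyl oxygen and the hydroxyl group.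

In this class one molecule passes through the saddle point; level, geometries and harmonic frequencies: B3LYP-D3(BJ)/def2-SVP; an ideal gas, 298.15 K, 1 atm; barriers count from the minimum at the reactant end of the path. From electronic to Gibbs free energy a barrier adds three changes: zero-point energy, thermal enthalpy, and entropy times minus the temperature. In free energy the barrier of this step reads 59.8 kcal/mol, in electronic energy 62.6 kcal/mol: they differ by the correction, -2.8 kcal/mol. 387 steps of the class are counted: their median correction is -1.9 kcal/mol, and four of five run from -3.4 kcal/mol to -0.8 kcal/mol; this step's correction lies inside that range. For a further step of the class: its electronic barrier less 1.9 kcal/mol, margin 1.5 kcal/mol: enough in at least four of five counted steps. Tried on this step: 62.6 kcal/mol with 1.9 kcal/mol taken off comes to 60.7 kcal/mol; the calculation gives 59.8 kcal/mol: 0.9 kcal/mol off, inside the margin.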